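The reactant `[CH2:3]=[CH:7][CH2:2][O:4][c:12]1[cH:9][cH:11][cH:10]c[c:1]1C(F)F` is a benzene ring that carries an allyl ether oxygen, O4, on C12. One neighbour of C12 is C1, which bears the difluoromethyl group. The other neighbour is C9, which bears a hydrogen. The allyl chain runs from O4 through C2 and C7 to the terminal carbon C3.

Which bonds must change? The product `[CH2:2]=[CH:7][CH2:3][C@@H:9]1[CH:11]=[CH:10]C=[C:1](C(F)F)[C:12]1=[O:4]` shows it. C9-C3 forms and O4-C2 breaks. C12-O4 rises to a double bond and C2-C7 rises to a double bond, while C7-C3 drops to a single bond. C9 becomes a tetrahedral carbon. Six of the labelled atoms make up the ring of the chair transition state.

How high would one place the saddle point from the structures alone? The forecaster reasoned that the ring's delocalised bonding is given up on the way to the saddle point, so that the climb should need a strong push. It thought that the difluoromethyl group on C1 pulls electron density from the ring, and it expected the barrier to go up somewhat as a result.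

Where would the dienone lie? The forecaster argued that the new carbonyl and the new carbon-carbon bond should nearly repay what the ring gives up. It expected the product to sit close to the ether, slightly below it.

A convention comes before any energy: barriers are counted from the reactant at its lowest located minimum; unless something else is named they are given in electronic energy, in the gas phase, at ωB97M-V/def2-TZVP//B3LYP-D3(BJ)/def2-SVP. For this chair saddle point the calculation finds a 38.2 kcal/mol barrier in electronic energy above the reactant at its lowest located minimum at ωB97M-V/def2-TZVP//B3LYP-D3(BJ)/def2-SVP in the gas phase. On the height of the climb, the blind forecast of 33.0 kcal/mol for the barrier in electronic energy above the reactant at its lowest located minimum at ωB97M-V/def2-TZVP//B3LYP-D3(BJ)/def2-SVP in the gas phase was 5.2 kcal/mol too low. The blind forecast of -1.0 kcal/mol for the reaction energy in electronic energy between the separate, relaxed molecules of the two sides at ωB97M-V/def2-TZVP//B3LYP-D3(BJ)/def2-SVP in the gas phase was 10.3 kcal/mol too low.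

What does the same saddle point give in the other kinds of energy? With zero-point energy, going from electronic energy to electronic energy with zero-point energy at B3LYP-D3(BJ)/def2-SVP in the gas phase lowers the barrier, counted from the reactant at its lowest located minimum, by 1.5 kcal/mol.

The enthalpy of activation is the difference in enthalpy between the transition state and the reactant, that is, the electronic energy with zero-point and thermal terms added on both sides. Here going from electronic energy to enthalpy at B3LYP-D3(BJ)/def2-SVP in the gas phase lowers the barrier, counted from the reactant at its lowest located minimum, by 1.8 kcal/mol.

Next stands the free energy, for which the computed value is a 37.9 kcal/mol barrier in free energy (harmonic, 1 atm) above the reactant at its lowest located minimum at ωB97M-V/def2-TZVP//B3LYP-D3(BJ)/def2-SVP in the gas phase.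

What of the treatment of the low modes? There going from electronic energy to free energy (low modes after Grimme, 1 atm) at B3LYP-D3(BJ)/def2-SVP in the gas phase moves the barrier, counted from the reactant at its lowest located minimum, by 0.9 kcal/mol, which counts as about the same.

The standard state remains, and with it the result is a 37.3 kcal/mol barrier in free energy (low modes after Grimme, 1 M) above the reactant at its lowest located minimum at ωB97M-V/def2-TZVP//B3LYP-D3(BJ)/def2-SVP in the gas phase.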